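`C(C[CH:9]=[CH2:4])C/[CH:5]=[CH:6]/[C:2](C1CC1)=[CH2:3]`

A cyclopropyl group stands on C2 and a chain of three methylene groups links C5 to C9 in the reaction `C(C[CH:9]=[CH2:4])C/[CH:5]=[CH:6]/[C:2](C1CC1)=[CH2:3]>>C1C[C@@H:9]2[CH2:4][CH2:3][C:2](C3CC3)=[CH:6][C@H:5]2C1`. C3 and C4 are methylene ends, and C6 lies between C2 and C5. C2-C3 and C5-C6 are double bonds joined through C6-C2, and C9-C4 is a separate double bond at the end of the chain. Two new bonds form, C5-C9 and C3-C4. C6-C2 rises to a double bond, while C5-C6, C2-C3 and C9-C4 each drop to a single bond. The drawn product holds a six-membered ring that carries the cyclopropyl group, fused to a five-membered ring.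

The step drawn here, read from left to right, is an intramolecular Diels-Alder reaction.

The path treated here has a trans ring fusion at its saddle point. From the structures one would expect the cyclopropyl group to have a small electronic effect on the barrier. The forecaster thought it too remote from the tether to hinder closure. The forecaster judged the terminal alkene unactivated, with no polarization to lower the barrier. The forecaster reasoned that the reaction would rely on the entropic advantage of the tether. The barrier should then be that of an unactivated tethered system. The forecaster reasoned that trading pi bonds for sigma bonds would make the step exothermic. It reasoned that the cyclopropyl group beside the remaining alkene would add a little stabilization.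

For the numbers, unless something else is named, an energy here is an electronic energy at ωB97M-V/def2-TZVP on geometries from B3LYP-D3(BJ)/def2-SVP in the gas phase and a barrier is counted from the reactant at its lowest located minimum. The calculation gives a 29.1 kcal/mol barrier at ωB97M-V/def2-TZVP//B3LYP-D3(BJ)/def2-SVP in the gas phase, in electronic energy, above the reactant at its lowest located minimum. The blind forecast of 23.0 kcal/mol for the barrier in electronic energy above the reactant at its lowest located minimum at ωB97M-V/def2-TZVP//B3LYP-D3(BJ)/def2-SVP in the gas phase proved 6.1 kcal/mol too low.

With zero-point energy included, the step has a 29.9 kcal/mol barrier at ωB97M-V/def2-TZVP//B3LYP-D3(BJ)/def2-SVP in the gas phase, in electronic energy with zero-point energy, above the reactant at its lowest located minimum. Going from electronic energy to enthalpy at B3LYP-D3(BJ)/def2-SVP in the gas phase moves the barrier, counted from the reactant at its lowest located minimum, by 0.6 kcal/mol: the two values count as about the same. Free energy brings a 32.9 kcal/mol barrier at ωB97M-V/def2-TZVP//B3LYP-D3(BJ)/def2-SVP in the gas phase, in free energy (harmonic, 1 atm), above the reactant at its lowest located minimum. Going from electronic energy to free energy (harmonic, 1 atm) at B3LYP-D3(BJ)/def2-SVP in the gas phase raises the barrier, counted from the reactant at its lowest located minimum, by 3.8 kcal/mol. Treating the low modes after Grimme leads to a 31.9 kcal/mol barrier at ωB97M-V/def2-TZVP//B3LYP-D3(BJ)/def2-SVP in the gas phase, in free energy (low modes after Grimme, 1 atm), above the reactant at its lowest located minimum.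

For dissolved species, the standard state of a free energy fixes the reference concentration at which each species is counted. On that reference the harmonic treatment gives a 32.9 kcal/mol barrier at ωB97M-V/def2-TZVP//B3LYP-D3(BJ)/def2-SVP in the gas phase, in free energy (harmonic, 1 M), above the reactant at its lowest located minimum. The Grimme treatment of the low modes then yields a 31.9 kcal/mol barrier at ωB97M-V/def2-TZVP//B3LYP-D3(BJ)/def2-SVP in the gas phase, in free energy (low modes after Grimme, 1 M), above the reactant at its lowest located minimum.

The path has a reaction energy of -39.2 kcal/mol at ωB97M-V/def2-TZVP//B3LYP-D3(BJ)/def2-SVP in the gas phase, in electronic energy, between the minima at the two ends of the path. It also has a reaction energy of -36.6 kcal/mol at B3LYP-D3(BJ)/def2-SVP in the gas phase, in electronic energy, between the minima at the two ends of the path. The step has a reaction energy of -35.8 kcal/mol at ωB97M-V/def2-TZVP//B3LYP-D3(BJ)/def2-SVP in the gas phase, in electronic energy, between the reactant and the product, each at its lowest located minimum. The blind forecast of -41.0 kcal/mol for the reaction energy in electronic energy between the reactant and the product, each at its lowest located minimum at ωB97M-V/def2-TZVP//B3LYP-D3(BJ)/def2-SVP in the gas phase proved 5.2 kcal/mol too low.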